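Which groups sit on the reacting atoms in `CC(=O)[N-:8][N+:9](C)=[CH2:7].N#CC[C:2]#[CH:4]>>CC(=O)[N:8]1[N:9](C)[CH2:7][C:2](CC#N)=[CH:4]1`? In the left-hand molecule, N8 carries an acetyl group and a formal negative charge. Its neighbour N9 carries a methyl group and a formal positive charge, and is double-bonded to C7, a methylene end with two hydrogens. In the right-hand molecule, C2 carries a cyanomethyl group, and C4, at the other end of the triple bond, carries one hydrogen.

Which bonds change, and between which atoms? The step drawn here, read from left to right, is a 1,3-dipolar cycloaddition of an azomethine imine to an alkyne. Two bonds form: C7-C2 and N8-C4. C7-N9 drops to a single bond, and the C2-C4 triple bond becomes a double bond.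

What is new in the product? `CC(=O)[N:8]1[CH:4]=[C:2](CC#N)[CH2:7][N:9]1C` holds a five-membered ring of N8, N9, C7, C2 and C4, and both formal charges are gone. C7 now bears C2 and N9 as a ring methylene, and C4 now bears N8 and its hydrogen.

Gas phase, electronic energies, barriers from the separated molecules; the geometries come from B3LYP-D3(BJ)/def2-SVP. +3.6 kcal/mol: by so much this step's barrier moves from B3LYP-D3(BJ)/def2-SVP, 6.1 kcal/mol, to B3LYP-D3(BJ)/def2-TZVP, 9.7 kcal/mol. In its class 392 steps are computed alike, median move +4.2 kcal/mol; eight of ten moves range from +3.2 kcal/mol to +5.2 kcal/mol: this step lies inside that span. For a next step of this class computed alike, add the class's median to its barrier at B3LYP-D3(BJ)/def2-SVP and allow 1.0 kcal/mol either way for the barrier at B3LYP-D3(BJ)/def2-TZVP: in the class itself that held for eight of ten or more of the steps. With nothing added this step's barriers at B3LYP-D3(BJ)/def2-SVP and at B3LYP-D3(BJ)/def2-TZVP lie 3.6 kcal/mol apart; with the median added the sum reads 10.3 kcal/mol and misses by 0.6 kcal/mol: within the allowance. This step belongs to the 392 steps counted.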